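A: What the forecaster could see was the pair of drawings, the list of changing bonds and the method's name. What it could not see was any number from the calculation. The reactant is `[H]/N=[C:4](\[NH2:7])[C:3](N)(N)/[C:2](N)=N/[H]`. The products are `N=[C:4]=[C:3](N)N` and `N=[C:2](N)[NH2:7]`.

B: Read the drawings for me.

A: In the reactant C3 bears two amino groups and is bonded to both amidine carbons, C2 and C4. The amino nitrogen N7 is bonded to C4. In the products N7 is bonded to C2. C2-N7 forms, C3-C2 breaks, and C4-N7 breaks. The reacting atoms C2, C3, C4 and N7 form a ring of four atoms at the transition state.

B: How did the forecaster argue toward a barrier?

A: The forecaster reasoned that a four-membered arrangement would give poor orbital overlap and should therefore cost a great deal. It thought several things should ease that cost. The lone pair on N7 was expected to attack C2 as a nucleophile would. The forecaster argued that the two amino groups on C3 could stabilise developing polarity. It reasoned that one product would be a high-energy cumulene and that this should push the barrier up again.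

B: And the geometry?

A: The forecaster expected the attack of N7 on C2 to run ahead, so that C2-N7 should be largely made at the saddle point. It pictured N7 as bridging both carbons in an ammonium-like state, so that C4-N7 should be noticeably stretched. The forecaster judged that the transition state would be late.

B: Then the calculation, with its provenance.

The saddle point and the energies are the RGD1 data set's: electronic energies at B3LYP-D3/TZVP in the gas phase, each side as the set optimised it, each molecule on its own. The set assigned the saddle point to this reaction with a trained classifier and reports no path followed from it at a DFT level. Bond orders (Wiberg, IAO basis) and IAO charges are ours, at B3LYP-D3(BJ)/def2-SVP on the set's geometries.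

A: Take the new bond to begin with. The optimised saddle point has a C2-N7 distance of 1.64 Å at the transition state. The forecast of 1.55 Å for C2-N7 came out 0.09 Å too short, which counts as a hit.

B: What of the bond from N7 to its old carbon?

A: There the structure shows a C4-N7 distance of 1.51 Å. On that length, the forecast of 1.75 Å for C4-N7 came out 0.24 Å too long.

B: The carbon-carbon bond had no figure attached to it by the forecaster. Where does it stand?

A: The geometry has a C3-C2 distance of 2.09 Å. In bond orders, the bond order of C4-N7 at the transition state, 0.87, is larger than that of C3-C2, 0.36.

B: How far has each bond come, as a share of its change?

A: Bond by bond: C2-N7 stands at 60% of its change in bond order at the transition state, and C3-C2 stands at 61% of its change in bond order. For the third, C4-N7 stands at 28% of its change in bond order. At the transition state, C4-N7 is less advanced than C2-N7.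

B: And the ring bond that is neither made nor broken?

A: The analysis assigns a bond order of 1.12 for C3-C4 at the transition state.

B: Averaged over the three?

A: The three forming and breaking bonds have made 50% of their change in bond order on average. Beside that stands a synchronicity of 0.78 at the transition state. As to the position of the saddle point, the blind forecast that the transition state would be late does not hold: the transition state is central.

B: Now the energies. What separates the two sides?

A: The data set has a reaction energy of 37.0 kcal/mol. For the way back it implies a reverse barrier above the separate products that comes to 40.7 kcal/mol.

B: And the forward climb?

A: The forward direction meets a 77.7 kcal/mol barrier above the reactant. The blind forecast of 60.0 kcal/mol for the barrier came out 17.7 kcal/mol too low.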